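Start with what sits around the reacting atoms in `C=N/[C:9](N)=[C:1](/[C:5](=O)O)[NH2:8]`. C1 and C9 are joined by a double bond. C1 carries two groups, the amino nitrogen N8 and the carboxylic acid carbon C5. C9 carries an amino group of its own and the nitrogen of a methylene imine. So both alkene carbons bear nitrogen, and the acid group hangs on C1 alone.

In the product `C=N[C:9](N)([C:5](=O)O)[C-:1]=[NH2+:8]` the acid group has moved to the neighbouring carbon. C5-C9 forms and C5-C1 breaks, all in the same step. C9 ends with four single bonds, to the acid carbon, to the amino group, to the imine nitrogen and to C1. C1 is left with only two neighbours, C9 and N8, and is drawn with a negative charge next to a positively charged N8. C1-C9 drops to a single bond, and C1-N8 rises to a double bond. At the saddle point the reacting atoms C1, C5 and C9 form a ring of three atoms, with the migrating carbon bridging the two carbons it travels between.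

How high is the barrier for such a shift of a carboxyl group, and how does the charge-separated product compare in energy with the starting alkene? A word on conventions comes before any number: what follows is electronic energy at B3LYP-D3(BJ)/def2-SVP in the gas phase wherever nothing else is named, with each barrier counted from the minimum at the reactant end of the path. For the climb, the calculation gives a barrier of 64.9 kcal/mol in electronic energy above the minimum at the reactant end of the path at B3LYP-D3(BJ)/def2-SVP in the gas phase. For the product side it gives a reaction energy in electronic energy between the minima at the two ends of the path at B3LYP-D3(BJ)/def2-SVP in the gas phase that comes to 41.3 kcal/mol.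

How far does the barrier move when the level changes? The structures are kept as they were found, and only the energies are worked out anew. Take the dispersion term away, and the calculation gives a barrier of 65.1 kcal/mol in electronic energy above the minimum at the reactant end of the path at B3LYP/def2-SVP//B3LYP-D3(BJ)/def2-SVP in the gas phase. As for that term, at B3LYP-D3(BJ)/def2-SVP, in electronic energy, the D3(BJ) dispersion term moves the barrier, counted from the minimum at the reactant end of the path, by 0.3 kcal/mol, which counts as about the same.

Next in line, the calculation gives a barrier of 64.0 kcal/mol in electronic energy above the minimum at the reactant end of the path at M06-2X/def2-TZVP//B3LYP-D3(BJ)/def2-SVP in the gas phase. Against the geometry's own level, going from B3LYP-D3(BJ)/def2-SVP to M06-2X/def2-TZVP//B3LYP-D3(BJ)/def2-SVP, in electronic energy in the gas phase, moves the barrier, counted from the minimum at the reactant end of the path, by 0.9 kcal/mol, which counts as about the same. The product side comes out as a reaction energy in electronic energy between the minima at the two ends of the path at M06-2X/def2-TZVP//B3LYP-D3(BJ)/def2-SVP in the gas phase that comes to 38.9 kcal/mol.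

For the remaining level the calculation gives a barrier of 63.2 kcal/mol in electronic energy above the minimum at the reactant end of the path at ωB97M-V/def2-TZVP//B3LYP-D3(BJ)/def2-SVP in the gas phase. The product side here is a reaction energy in electronic energy between the minima at the two ends of the path at ωB97M-V/def2-TZVP//B3LYP-D3(BJ)/def2-SVP in the gas phase that comes to 36.4 kcal/mol. As for the shift, going from B3LYP-D3(BJ)/def2-SVP to ωB97M-V/def2-TZVP//B3LYP-D3(BJ)/def2-SVP, in electronic energy in the gas phase, lowers the barrier, counted from the minimum at the reactant end of the path, by 1.6 kcal/mol.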